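`C/[N:1]=[N+:3](\C)[N-:4]C(=O)CC#N.N#CC[C:2]#[CH:6]`

The bonds to be made in this step are N1-C6 and N4-C2, in the reaction `C/[N:1]=[N+:3](\C)[N-:4]C(=O)CC#N.N#CC[C:2]#[CH:6]>>C[N:1]1[N:3](C)[N:4](C(=O)CC#N)[C:2](CC#N)=[CH:6]1`. No pair of bonded atoms comes apart altogether: N1-N3 drops to a single bond, and C6-C2 goes from a triple to a double bond as drawn.

The step drawn here, read from left to right, is a 1,3-dipolar cycloaddition of an azimine to an alkyne.

The azimine `C/[N:1]=[N+:3](\C)[N-:4]C(=O)CC#N` is a chain of three nitrogen atoms, N1, N3 and N4. N1 carries a methyl group and is drawn double-bonded to N3. N3 carries the second methyl group and the formal positive charge. N4 carries the formal negative charge and an acyl group, whose carbonyl carbon is joined to a methylene carbon bearing a cyano group. The alkyne `[CH:6]#[C:2]CC#N` has a terminal carbon, C6, with its hydrogen, and an inner carbon, C2, which bears a cyanomethyl group. The two ends of the nitrogen chain are N1 and N4, and in the drawn product `C[N:1]1[CH:6]=[C:2](CC#N)[N:4](C(=O)CC#N)[N:3]1C` N1 is joined to C6 and N4 to C2. This closes a ring of five atoms, N1, N3, N4, C2 and C6, in which C2 and C6 stay joined by a double bond. The methyl groups stay on N1 and N3, the acyl group on N4 and the cyanomethyl group on C2, and the product is drawn with no formal charges on N3 and N4.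

For the path, energies are given in electronic energy at B3LYP-D3(BJ)/def2-SVP in the gas phase, unless something else is named, and a barrier is counted from the complex of the two partners, and the bond orders are of Wiberg's kind, in the IAO basis.

What do the distances N1-C6 and N4-C2 look like at a point on the climb? 26% into the stretch of the path in which the bonds change, the electronic energy at B3LYP-D3(BJ)/def2-SVP in the gas phase stands at 12.9 kcal/mol above the complex of the two partners; N1-C6 is 2.23 Å long (bond order 0.21), N4-C2 is 2.35 Å long (0.15).

Where does the transition state lie? The transition state lies at 41% of the stretch of the path in which the bonds change. Judged by how far the bond changes have come, the transition state is early.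

How high does the energy stand there? The calculation gives a barrier in electronic energy above the complex of the two partners at B3LYP-D3(BJ)/def2-SVP in the gas phase that comes to 15.0 kcal/mol. Beside it stands a barrier in electronic energy above the complex of the two partners at ωB97M-V/def2-TZVP//B3LYP-D3(BJ)/def2-SVP in the gas phase that comes to 18.3 kcal/mol. Along the path the bonds change in one stage.

On the product side of the transition state, N1-C6 and N4-C2 are again the bonds to read. 99% into the stretch of the path in which the bonds change, the electronic energy at B3LYP-D3(BJ)/def2-SVP in the gas phase stands at 32.5 kcal/mol below the complex of the two partners; N1-C6 is 1.45 Å long (bond order 1.08), N4-C2 is 1.53 Å long (0.91). At 99% of that stretch the path is not yet at its end: the energy there lies 15.6 kcal/mol above the minimum at the product end of the path. For the step as a whole, the calculation finds a reaction energy of -48.1 kcal/mol in electronic energy between the minima at the two ends of the path at B3LYP-D3(BJ)/def2-SVP in the gas phase.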